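`C=[CH:4][C:2](O)([OH:6])[CH:3](C)C`

Let us read the board from the left. C4 is a vinyl carbon, and it hangs on C2. C2 carries two hydroxyl groups, one of them O6 with H6 on it. Next door sits C3, which carries two methyl groups and H3. O6 and C3 are both bonded to C2.

The reaction we want to follow is `C=[CH:4][C:2](O)([OH:6])[CH:3](C)C>>C=[CH:4][C:3](C)(C)[C:2](O)=[O:6].[H][H]`. Reading across the arrow, H6-H3 forms, C3-C4 forms, C3-H3 breaks, C2-C4 breaks and O6-H6 breaks, while C2-O6 rises to a double bond. The vinyl group ends up on C3, and C2 ends up as the carbon of a carboxylic acid group. At the transition state the reacting atoms form a ring of six atoms.

From these structures one would expect two demanding processes bundled into one transition state. The forecaster reasoned that joining H6 and H3 would be among the hardest steps a closed-shell molecule can take. It expected a barrier typical of concerted eliminations of dihydrogen. The vinyl shift should pass through a bridged arrangement with C4 between C2 and C3. The forecaster concluded that C2-C4 and C3-C4 should change together. It pictured the hydrogen extrusion as the main event at the saddle point, with the carbon migration completing afterwards. It concluded that the path would run in two stages. It expected a single central transition state as well.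

We walk the path now, starting from the reactant end. Energies are given in electronic energy at B3LYP-D3(BJ)/def2-SVP in the gas phase, unless something else is named, and a barrier is counted from the minimum at the reactant end of the path. By bond order is meant the Wiberg bond order in the IAO basis, by charge the IAO charge.

We look at H3 and H6 to begin with. 25% into the stretch of the path in which the bonds change, the electronic energy at B3LYP-D3(BJ)/def2-SVP in the gas phase stands at 89.0 kcal/mol above the minimum at the reactant end of the path; H6-H3 is 0.89 Å long (bond order 0.68), C3-C4 is 2.24 Å long (0.17), C3-H3 is 1.98 Å long (0.20), C2-C4 is 1.60 Å long (0.79), O6-H6 is 1.55 Å long (0.24).

Where does the transition state lie on this stretch? The transition state lies at 30% of the stretch of the path in which the bonds change. The blind forecast that the transition state would be central holds: judged by how far the bond changes have come at the transition state, 58% on average (under 40% early, over 60% late), the transition state is central; the per cent of the stretch says where it lies on the way, which is another measure.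

How high is this saddle point? The calculation gives a barrier in electronic energy above the minimum at the reactant end of the path at ωB97M-V/def2-TZVP//B3LYP-D3(BJ)/def2-SVP in the gas phase that comes to 94.9 kcal/mol. Beside it stands a barrier in electronic energy above the minimum at the reactant end of the path at B3LYP-D3(BJ)/def2-SVP in the gas phase that comes to 89.6 kcal/mol. The blind forecast of 82.0 kcal/mol for the barrier in electronic energy above the minimum at the reactant end of the path at B3LYP-D3(BJ)/def2-SVP in the gas phase was 7.6 kcal/mol too low.

Do the bonds change together or one after the other? Along the path C3-H3 changes before C3-C4, and along the path O6-H6 changes before C2-C4. Along the path O6-H6 and H6-H3 change together. Turning to C4, C3-C4 is half changed at 58% of the stretch of the path in which the bonds change, and C2-C4 is half changed at 54% of that stretch. For the pair C2-C4 and C3-C4, the blind forecast that the two bonds would change together along the path is left without a verdict here. The forecast that the path would run in two stages does not hold: along the path the bonds change in one stage.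

Now we look again at C3-C4 and C2-C4. 97% into the stretch of the path in which the bonds change, the electronic energy at B3LYP-D3(BJ)/def2-SVP in the gas phase stands at 41.0 kcal/mol above the minimum at the reactant end of the path; H6-H3 is 0.76 Å long (bond order 0.98), C3-C4 is 1.76 Å long (0.83), C3-H3 is 3.06 Å long (0.00), C2-C4 is 2.07 Å long (0.12), O6-H6 is 2.27 Å long (0.01). The point at 97% of that stretch is not the path's end: its energy stands 32.8 kcal/mol above the minimum at the product end of the path. We have an 8.2 kcal/mol reaction energy in electronic energy between the minima at the two ends of the path at B3LYP-D3(BJ)/def2-SVP in the gas phase.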